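Groups first, in `[N-:8]=[N+:6]=[O:2].CCC[C:7]#[C:1]C>>CCC[c:7]1[n:8][n:6][o:2][c:1]1C`: C1 carries a methyl group, C7 carries a propyl group, and the triple bond C1-C7 joins these two carbons.

The step drawn here, read from left to right, is a 1,3-dipolar cycloaddition of nitrous oxide to an alkyne.

The nitrous oxide is a chain of three atoms, N8, N6 and O2: N8 at one end has the formal negative charge, N6 in the middle has the formal positive charge, O2 sits at the other end, and neither end atom carries a substituent. Two bonds form in this step. O2-C1 joins the oxygen end to the methyl-bearing carbon, and N8-C7 joins the nitrogen end to the propyl-bearing carbon. C1-C7 is a triple bond in the alkyne and a ring bond in the product. New in `CCC[c:7]1[n:8][n:6][o:2][c:1]1C` is a five-membered ring: C1 now bears O2 and its methyl group, and C7 bears N8 and its propyl group.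

The two barriers are taken from the separated molecules; one level serves throughout, B3LYP-D3(BJ)/def2-SVP, for geometries and harmonic frequencies too; free energies are for ideal gases at 1 atm each, 298.15 K; in this class two molecules meet at the saddle point.

A free energy of activation holds more than the electronic barrier: the changes in zero-point energy and thermal enthalpy, and the entropy change times minus the temperature.

On this step a correction of +12.0 kcal/mol links the electronic barrier, 23.5 kcal/mol, to the barrier in free energy, 35.5 kcal/mol.

Two molecules become one unit at the saddle point, so free motion turns into vibration: the entropy term alone comes to +12.0 kcal/mol.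

In the 119 steps counted for this class the median correction is +11.0 kcal/mol, four in five from +10.5 kcal/mol to +12.3 kcal/mol; this step's correction lies inside that range.

The electronic barrier of a further step, raised by 11.0 kcal/mol, estimates the barrier in free energy; the margin, 1.3 kcal/mol, was enough for at least four in five counted steps.

Checked on this step itself: 34.5 kcal/mol from the rule, 35.5 kcal/mol from the calculation, a distance of 1.0 kcal/mol, inside the margin.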